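`O=c1o[cH:2][cH:5][cH:7][c:1]1C(F)(F)F.FC(F)[C:6]#[CH:4]>>O=C1O[C@H:2]2[CH:5]=[CH:7][C@:1]1(C(F)(F)F)[C:6](C(F)F)=[CH:4]2`

`C[Si](C)(C)[c:1]1c(=O)o[cH:2][cH:5][cH:7]1.FC(F)[C:6]#[CH:4]>>C[Si](C)(C)[C@@:1]12C(=O)O[C@@H:2]([CH:5]=[CH:7]1)[CH:4]=[C:6]2C(F)F`

Each of the two reactions drawn here, read from left to right, is a Diels-Alder reaction of a 2-pyrone with an alkyne.

One change separates the two drawings: the trifluoromethyl member has a trifluoromethyl group on C1 of the pyrone, and the trimethylsilyl member has a trimethylsilyl group there, attached through silicon. The rest of both drawings is identical. Ring first: the pyrone is a six-membered ring of five carbons and one oxygen. The ring oxygen sits between the carbonyl carbon and C2, and the ring then runs C2, C5, C7, C1 and back to the carbonyl carbon. The partner is the same terminal alkyne in both members: C4 carries a hydrogen, C6 a difluoromethyl group. Two bonds form, C1-C6 and C2-C4, and none is drawn as breaking. The ring carbons C1, C7, C5 and C2 are the diene. C1-C7 and C5-C2 drop to a single bond, C7-C5 rises to a double bond, and C6-C4, triple in the alkyne, is double in the product. Note for later: the changed group stands directly on a reacting atom. C1 gains the bond to C6 and keeps the group, ending with four single bonds: to the group, the carbonyl carbon, C7 and C6. Both products are bridged lactones with C1 and C2 as bridgeheads, linked by three bridges of two atoms each: C7 with C5, C6 with C4, and the carbonyl carbon with the ring oxygen.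

All barriers here are electronic energies in the gas phase; either member's barrier starts from the separated molecules; the energies at both levels rest on the geometries optimised at B3LYP-D3(BJ)/def2-SVP; gaps of 1.0 kcal/mol or less are left uncalled.

At B3LYP-D3(BJ)/def2-SVP, the trifluoromethyl member has a barrier of 17.3 kcal/mol and the trimethylsilyl member one of 16.1 kcal/mol, a gap of 1.2 kcal/mol with the trimethylsilyl member as the lower.

The trifluoromethyl member's barrier stands at 22.4 kcal/mol and the trimethylsilyl member's at 21.3 kcal/mol at B3LYP-D3(BJ)/def2-TZVP: the two lie 1.1 kcal/mol apart, and the trimethylsilyl member has the lower barrier.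

From B3LYP-D3(BJ)/def2-SVP to B3LYP-D3(BJ)/def2-TZVP the trifluoromethyl member's barrier moves by +5.1 kcal/mol and the trimethylsilyl member's by +5.2 kcal/mol; the trimethylsilyl member's barrier less the trifluoromethyl member's makes a gap of -1.2 kcal/mol before the change and of -1.1 kcal/mol after, a move of 0.1 kcal/mol.

Over 533 counted pairs, made of 315 reactions of this class, a gap moves by 0.5 kcal/mol in the median where a barrier moves by 3.7 kcal/mol (sizes alone), and by 1.0 kcal/mol or less in eight pairs of ten; among the 344 pairs with a called gap at B3LYP-D3(BJ)/def2-SVP the order is the same at B3LYP-D3(BJ)/def2-TZVP for 296, the other way round for none and too close to call for 48; this pair is one of those counted.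

As for a further pair of this class, the gap at B3LYP-D3(BJ)/def2-TZVP is estimated as the gap at B3LYP-D3(BJ)/def2-SVP, plus or minus 1.0 kcal/mol in eight cases of ten; a barrier by itself moves by 3.7 kcal/mol in the median, at least twice as far as a gap (0.5 kcal/mol); what is counted is how the change of level carries through a pair, not the error of either level.

This pair's own move of the gap, 0.1 kcal/mol, lies within the 1.0 kcal/mol of eight in ten; the order of the two holds, with the trimethylsilyl member the lower at B3LYP-D3(BJ)/def2-SVP as at B3LYP-D3(BJ)/def2-TZVP.

How often such an estimate holds was counted on some computed cases of the class; for further cases it may hold less often.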